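The diene `[CH2:8]=[CH:1]/[CH:6]=[CH:3]/SC` carries a methylthio group on C3, one terminus of the diene unit, while the other terminus, C8, is a bare methylene. The dienophile `[CH2:9]=[C:4]1CC(=O)OC1=O` has an exocyclic double bond between C4 and C9. C4 belongs to the five-membered anhydride ring, with a ring carbonyl carbon and a ring methylene as neighbours, and C9 is a bare methylene.

Which bonds can these two partners make? Two bonds form in every path, and they can be paired in two ways. In the ortho paths C8-C9 and C3-C4 form; in the meta paths C8-C4 and C3-C9 form. In all four, C1-C6 rises to a double bond, while C8-C1, C6-C3 and C4-C9 each drop to a single bond. The reacting atoms form a ring of six atoms at each transition state. Each pairing goes by two names, endo and exo, with the same bonds under both. The endo ortho path runs as `CS/[CH:3]=[CH:6]/[CH:1]=[CH2:8].O=C1C[C:4](=[CH2:9])C(=O)O1>>CS[C@H:3]1[CH:6]=[CH:1][CH2:8][CH2:9][C@:4]12CC(=O)OC2=O`, and the exo meta path runs as `CS/[CH:3]=[CH:6]/[CH:1]=[CH2:8].O=C1C[C:4](=[CH2:9])C(=O)O1>>CS[C@@H:3]1[CH:6]=[CH:1][CH2:8][C@:4]2(CC(=O)OC2=O)[CH2:9]1`.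

Which of the four should have the lowest barrier? The forecaster reasoned that the sulfur lone pair would raise the diene's occupied orbital and concentrate its density on C8. The forecaster reasoned that the anhydride carbonyl would concentrate the dienophile's empty orbital on C9. The forecaster argued that the best orbital match would pair C8 with C9, as the ortho paths do. The forecaster judged that the meta paths would forfeit this match and lie above the ortho paths. The forecaster reasoned that the endo geometry would give the carbonyl added orbital contact with the diene. The forecaster expected that endo would lie below exo within each pair.

The level is ωB97M-V/def2-TZVP//B3LYP-D3(BJ)/def2-SVP in the gas phase and the energies are given in electronic energy, unless something else is named; a barrier is counted from the separated molecules. The blind forecast that the barriers would rise in the order the endo ortho path, the exo ortho path, the endo meta path and the exo meta path holds as far as the calculation tells them apart: in rising order of the barrier in electronic energy above the separated molecules at ωB97M-V/def2-TZVP//B3LYP-D3(BJ)/def2-SVP in the gas phase: the endo ortho path, 10.6 kcal/mol, and the exo ortho path, 10.6 kcal/mol, about the same; the endo meta path, 16.5 kcal/mol, and the exo meta path, 16.5 kcal/mol, about the same.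

How far apart do the two ortho paths lie? The barrier in electronic energy above the separated molecules at ωB97M-V/def2-TZVP//B3LYP-D3(BJ)/def2-SVP in the gas phase of the endo ortho path and that of the exo ortho path lie 0.0 kcal/mol apart, which counts as about the same. The exo ortho path and the endo ortho path lie too close to name a winner.

And the two meta paths, set beside the exo ortho path? The barrier in electronic energy above the separated molecules at ωB97M-V/def2-TZVP//B3LYP-D3(BJ)/def2-SVP in the gas phase of the endo meta path lies 5.9 kcal/mol above that of the exo ortho path. The barrier in electronic energy above the separated molecules at ωB97M-V/def2-TZVP//B3LYP-D3(BJ)/def2-SVP in the gas phase of the exo meta path lies 5.9 kcal/mol above that of the exo ortho path. Across the series the calculation has a range of 5.9 kcal/mol between the lowest and the highest value of the barrier in electronic energy above the separated molecules at ωB97M-V/def2-TZVP//B3LYP-D3(BJ)/def2-SVP in the gas phase in the series.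

Next come the transition states themselves. The charges are IAO charges and the bond orders are of Wiberg's kind, in the IAO basis, at B3LYP-D3(BJ)/def2-SVP. The transition state is early in all four paths. For the endo ortho path, C8-C9 has covered 49% of the way to its product bond order at the transition state of the endo ortho path, and C3-C4 has covered 15% of the way to its product bond order. At the transition state of the endo ortho path, C8-C9 is further along than C3-C4. For the exo meta path, C8-C4 has covered 32% of the way to its product bond order at the transition state of the exo meta path, and C3-C9 has covered 43% of the way to its product bond order. For the exo ortho path, C8-C9 has covered 49% of the way to its product bond order at the transition state of the exo ortho path, and C3-C4 has covered 15% of the way to its product bond order. C8-C9 is further along than C3-C4 at the transition state of the exo ortho path. For the endo meta path, C8-C4 has covered 31% of the way to its product bond order at the transition state of the endo meta path, and C3-C9 has covered 43% of the way to its product bond order.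

What charges do the two carbons of the dienophile's double bond carry at these saddle points? The optimised structures have C4 with a charge of -0.12 e at the transition state of the endo ortho path, beside C4 with a charge of -0.07 e at the transition state of the exo meta path. The other two paths show C4 with a charge of -0.11 e at the transition state of the exo ortho path, beside C4 with a charge of -0.07 e at the transition state of the endo meta path. The methylene end has C9 with a charge of -0.23 e at the transition state of the endo ortho path, beside C9 with a charge of -0.26 e at the transition state of the exo meta path. The remaining two paths have C9 with a charge of -0.23 e at the transition state of the exo ortho path, beside C9 with a charge of -0.26 e at the transition state of the endo meta path.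

What reaction energy goes with each product? The endo ortho product `CS[C@H]1C=CCC[C@]12CC(=O)OC2=O` comes with a reaction energy of -45.5 kcal/mol in electronic energy between the separate, relaxed molecules of the two sides at ωB97M-V/def2-TZVP//B3LYP-D3(BJ)/def2-SVP in the gas phase on the endo ortho path. The exo meta product `CS[C@@H]1C=CC[C@]2(CC(=O)OC2=O)C1` comes with a reaction energy of -46.1 kcal/mol in electronic energy between the separate, relaxed molecules of the two sides at ωB97M-V/def2-TZVP//B3LYP-D3(BJ)/def2-SVP in the gas phase on the exo meta path. The exo ortho product `CS[C@@H]1C=CCC[C@]12CC(=O)OC2=O` comes with a reaction energy of -47.2 kcal/mol in electronic energy between the separate, relaxed molecules of the two sides at ωB97M-V/def2-TZVP//B3LYP-D3(BJ)/def2-SVP in the gas phase on the exo ortho path. The endo meta product `CS[C@@H]1C=CC[C@@]2(CC(=O)OC2=O)C1` comes with a reaction energy of -46.3 kcal/mol in electronic energy between the separate, relaxed molecules of the two sides at ωB97M-V/def2-TZVP//B3LYP-D3(BJ)/def2-SVP in the gas phase on the endo meta path.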